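`C1CCC([c:1]2[n:4][n:5][cH:6][n:2][n:7]2)C1.C[C:3]#[CH:8]>>C[C:3]1=[CH:8][C@@H:6]2[N:5]=[N:4][C@@:1]1(C1CCCC1)[N:7]=[N:2]2`

`C1CCC([c:1]2[n:4][n:5][cH:6][n:2][n:7]2)C1.CO[C:3]#[CH:8]>>CO[C:3]1=[CH:8][C@H:6]2[N:5]=[N:4][C@:1]1(C1CCCC1)[N:7]=[N:2]2`

Read from left to right, both reactions drawn here are of one class: each is a Diels-Alder reaction of an azine with an alkyne.

Same in both the methyl member and the methoxy member: the azine partner, a six-membered ring of C1, N4, N5, C6, N2 and N7, drawn aromatic, with four ring nitrogens. C1 carries a cyclopentyl group and C6 carries a hydrogen, and two nitrogens separate these carbons on either side of the ring. The other partner is a terminal alkyne with the triple bond C8-C3, and C8 carries a hydrogen. Two bonds form, C6-C8 and C1-C3, and as drawn nothing breaks. Each of the ring bonds C6-N2, N7-C1, C6-N5 and N4-C1 drops to a single bond, while N2-N7 and N5-N4 each rise to a double bond. C8-C3 goes from triple to double.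

The one change is the group on C3. The methyl member has a methyl group there, which makes its alkyne propyne. The methoxy member has a methoxy group, joined to C3 through its oxygen, which makes its alkyne methoxyethyne. Either way the group stands directly on a reacting atom, the alkyne carbon that takes on the new bond to C1. In each product it therefore stands on the carbon next to the one bearing the cyclopentyl group. Each product is a single bicyclic molecule with bridgeheads C1 and C6, linked by three two-atom bridges: N5-N4, N2-N7 and C8-C3.

One set of geometries, from B3LYP-D3(BJ)/def2-SVP, serves both kinds of energy, and the harmonic frequencies come from there too; either member's barrier starts from the separated molecules; no lower barrier is named where the two lie within 1.0 kcal/mol; the level and the medium stay the same throughout: B3LYP-D3(BJ)/def2-SVP, in the gas phase; for the free energies every molecule counts as an ideal gas at 1 atm and 298.15 K; two freely moving molecules have become one body at the saddle point, which trades translation and rotation for vibration, and the free energy counts this trade where the electronic energy does not.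

In electronic energy one finds a barrier of 15.0 kcal/mol for the methyl member and of 12.8 kcal/mol for the methoxy member: the two lie 2.2 kcal/mol apart, and the methoxy member has the lower barrier.

The methyl member's barrier stands at 29.2 kcal/mol and the methoxy member's at 27.2 kcal/mol in free energy, a gap of 2.0 kcal/mol with the methoxy member as the lower.

Between electronic energy and free energy the two barriers move by +14.2 kcal/mol (the methyl member) and +14.4 kcal/mol (the methoxy member); the gap between the two, counted as the methoxy member's barrier less the methyl member's, changes from -2.2 kcal/mol to -2.0 kcal/mol, by 0.2 kcal/mol.

Across 150 counted pairs of 119 reactions in this class, the same change of the kind of energy moves a barrier by 13.5 kcal/mol in the median and a pair's gap by 1.1 kcal/mol, sizes without sign; eight of ten gaps move by 1.7 kcal/mol or less; the order that is called in electronic energy, in 74 pairs, stands in free energy in 43, is turned round in 1 and is too close to call in 30; this pair is among those counted.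

Turning to a further pair of the class, the gap in free energy is usually found within 1.7 kcal/mol of the gap in electronic energy; a barrier by itself moves by 13.5 kcal/mol in the median, at least twice as far as a gap (1.1 kcal/mol); the 1.7 kcal/mol comes from the spread of the gaps' moves and says nothing of the error of the harmonic treatment.

This pair's gap moves by 0.2 kcal/mol, within the allowance of 1.7 kcal/mol; the methoxy member has the lower barrier in electronic energy and in free energy alike: the order holds.

How often such an estimate holds was counted on some computed cases of the class; for further cases it may hold less often.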